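At the reactant end of the path, before any bond has started to change, which molecule stands there? It is one open-chain molecule, the allylsilane `C[SiH2]C/C=C/O[Si](C)(C)C`.

Where does the step take it? The reaction as drawn is `C[Si](C)(C)O/[CH:3]=[CH:1]/[CH2:7][SiH2:9]C>>C[Si](C)(C)O[C@@H:3]([SiH2:9]C)[CH:1]=[CH2:7]`, and the product on the right is `C=C[C@@H](O[Si](C)(C)C)[SiH2]C`, an isomer of the reactant, again with a single molecule and no partner.

As drawn, from left to right, this step is a 1,3-silyl shift of an allylsilane.

Which atoms make up the reacting chain? There are four of them, Si9, C7, C1 and C3. Si9 is bonded to C7, C7 is bonded to C1, and C1 is joined to C3 by the drawn double bond.

What does each of these atoms bear in the reactant? Si9 carries one methyl group and two hydrogens beside its bond to C7. C7 is a methylene carbon between Si9 and C1. C1 carries one hydrogen. C3 carries one hydrogen and the trimethylsilyloxy group, bound through its oxygen. The oxygen therefore stands directly on the alkene carbon at the open end of the chain. The silicon of that group has no label, and its bond to oxygen stands unchanged on both sides of the drawing.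

Which bonds change as drawn? Si9-C3 forms and Si9-C7 breaks, so one bond forms and one breaks, and both belong to the same silicon. In the carbon chain, C1-C3 drops to a single bond and C7-C1 rises to a double bond. The silicon with its methyl group and its two hydrogens thus passes from one end of the three-carbon unit C7, C1, C3 to the other end.

What does the product bear at the same atoms? C3 now holds four different groups: its hydrogen, the trimethylsilyloxy group, the methylsilyl group through Si9, and a vinyl group made of C1 and C7. The drawing gives C3 a defined configuration. C7 has become the methylene end of that vinyl group, and C1 links it to C3. The hydrogens on C1, C3 and C7 stay where they were, one, one and two.

Energies are electronic, at B3LYP-D3(BJ)/def2-SVP in the gas phase, counted from the minimum at the reactant end of the path; how far a bond has come means the share made of its change in Wiberg bond order between the path's two ends. 56.8 kcal/mol up to the saddle point, +8.3 kcal/mol from end to end of the path. The saddle point has Si9-C3 at 2.32 Å (bond order 0.26) and Si9-C7 at 2.37 Å (bond order 0.22). There the two forming and breaking bonds have come 54% of their way on the mean; in its class, 181 steps computed alike, the median is 51% and eight of ten lie between 49% and 53%: this step lies at the upper edge of that span, within a point of its end. Up to a reaction energy of +4.2 kcal/mol, their median, these steps make up the less uphill half, with saddle points at a median of 51%; the other half at 53%: in this class the bonds have come less far at the saddle points of the less uphill steps; this step is of the more uphill half. Three classes, computed alike and ordered by their median reaction energies, each with that median and, behind it, the median of how far the bonds have come at its saddle points: a [2+2] cycloaddition of a ketene with an alkyne to a cyclobutenone, 54 steps: -40.7 kcal/mol, 36%; a loss of carbon dioxide from a beta-lactone ([2+2] cycloreversion to an alkene), 170 steps: -14.9 kcal/mol, 59%; this step's class, 181 steps: +4.2 kcal/mol, 51%. In 0 of every 100 steps of this step's class the bond that stands in Si9-C3's place is further along at the saddle point than the one in Si9-C7's, in 98 the other way round; in 2 the two are level or no call can be made; in this step Si9-C7 is the further along. In this step's class the bonds have come within 2 points of the class's median in eight of ten or more of the steps: so much to allow for on a next step of the class; less far the less uphill that next step is.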